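Which bonds have to be made and broken in `COC(=O)C[C:8]#[N+:4][S-:7].C/[CH:5]=[CH:9]/C=O>>COC(=O)C[C:8]1=[N:4][S:7][C@@H:5](C)[C@@H:9]1C=O`? Two bonds form, C8-C9 and S7-C5. None breaks outright. Instead, C8-N4 goes from the triple bond drawn on the left to the double bond drawn on the right, and C9-C5 drops to a single bond.

Who are the two partners? On the left you have a nitrile sulfide: a chain of C8, N4 and S7, with a formal plus charge on N4 and a formal minus charge on S7. C8 carries a methylene group, and that methylene group carries the methyl ester. The other partner is an alkene with two different ends: C5 bears a methyl group and C9 bears the aldehyde group.

Two different ends mean a choice, so which atom goes where? Read it off the product. S7 ends up on C5, the carbon with the methyl group, and C8 ends up on C9, the carbon with the aldehyde group.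

Now count the ring. Walk from C8 to N4, on to S7, across to C5, then to C9 and back to C8: that makes five atoms, so the product has a five-membered ring. What becomes of the formal charges? They are gone: N4 and S7 are neutral as drawn, with N4 double-bonded to C8 and single-bonded to S7.

And what stays? The methyl ester and the aldehyde group come through unchanged, now as side groups on the ring. No hydrogen moves and no atom leaves, so the product holds every atom of both partners. You will also see that C5 and C9 are stereocentres as drawn in the product.

How high is the saddle point between these structures?

Energies are electronic, at B3LYP-D3(BJ)/def2-SVP; the barrier is counted from the complex of the two partners; each number in a solvent rests on single points at the gas-phase geometries and is set against the gas phase; 0.5 kcal/mol or less counts as about the same. For this step the calculation gives a barrier of 11.3 kcal/mol in the gas phase. Acetonitrile raises the barrier by 0.7 kcal/mol in the conductor-like model and raises it by 1.1 kcal/mol in SMD. Toluene raises the barrier by 0.4 kcal/mol in the conductor-like model and raises it by 1.0 kcal/mol in SMD: the first counts as about the same as in the gas phase. Acetonitrile and toluene leave the barrier about where the other does, 0.3 kcal/mol apart, both in the conductor-like model. Charges are IAO charges. The labelled atoms are C8, N4 and S7 of the nitrile sulfide and C5 and C9 of the alkene: C8-C9 and S7-C5 form at them, C8-N4 drops to a double bond and C9-C5 drops to a single bond. At the transition state the labelled atoms bear about as much charge, signs aside, as at the reactant end of the path. Take 100 steps computed alike whose labelled atoms bear about as much charge, signs aside, at the transition state: acetonitrile in the conductor-like model lowers the barrier in 51 of them, leaves it about the same in 33 and raises it in 16; this step is among the 16 with the higher barrier; in SMD acetonitrile raises this step's barrier.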